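In `C=C[C:2]#[N+:1][O-:3].c1coc([C:4]#[N:5])n1>>C=C[c:2]1[n:1][o:3][c:4](-c2ncco2)[n:5]1` two new bonds have to be made, C2-N5 and O3-C4: a carbon-nitrogen bond and a carbon-oxygen bond. Nothing on the drawing breaks outright. C2-N1 and N5-C4 are triple bonds in the two starting molecules and end up as bonds of a new ring in the product. At the transition state the reacting atoms form a ring of five atoms: C2, N1, O3, C4 and N5. The product carries that same ring, with the other ring of the partner attached at C4.

Four versions of this reaction are compared, and they differ in one place: the group on C2. The partner `N#Cc1ncco1` stays the same in all of them. Beside the vinyl compound `C=C[C:2]#[N+:1][O-:3]` stand the methyl compound `C[C:2]#[N+:1][O-:3]`, the trifluoromethyl compound `[O-:3][N+:1]#[C:2]C(F)(F)F` and the chloro compound `[O-:3][N+:1]#[C:2]Cl`. The group sits directly on a reacting atom and stays outside the new ring. Three of the groups reach C2 through a carbon atom, and the chloro group reaches it through chlorine. Among those three, the vinyl group brings a carbon-carbon double bond next to C2, while the methyl and trifluoromethyl groups each bring a saturated carbon, with three hydrogens on one and three fluorines on the other.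

A practical person asks three things here. How high is the barrier with each group? What else changes from one group to the next along with it? And what does the transition state itself look like in each case?

Ground rules for the energies: the level is ωB97M-V/def2-TZVP//B3LYP-D3(BJ)/def2-SVP in the gas phase and the energies are given in electronic energy, unless something else is named; a barrier is counted from the separated molecules. The climb to the transition state comes out, in rising order of the barrier in electronic energy above the separated molecules at ωB97M-V/def2-TZVP//B3LYP-D3(BJ)/def2-SVP in the gas phase: the chloro member, 10.7 kcal/mol; the vinyl member, 12.3 kcal/mol, and the methyl member, 12.6 kcal/mol, about the same; the trifluoromethyl member, 14.7 kcal/mol. Across the series that is a range of 4.0 kcal/mol between the lowest and the highest value of the barrier in electronic energy above the separated molecules at ωB97M-V/def2-TZVP//B3LYP-D3(BJ)/def2-SVP in the gas phase in the series.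

Now the other end of the reaction, the products. All four close the same new ring, and the group on C2 is the one thing that differs. In rising order of the reaction energy in electronic energy between the separate, relaxed molecules of the two sides at ωB97M-V/def2-TZVP//B3LYP-D3(BJ)/def2-SVP in the gas phase: the chloro member, -70.4 kcal/mol; the trifluoromethyl member, -65.0 kcal/mol; the vinyl member, -62.5 kcal/mol, and the methyl member, -62.1 kcal/mol, about the same. Does the reaction energy go along with the barrier here? Among the four members, in three of the five pairs that differ in both, the lower barrier in electronic energy above the separated molecules at ωB97M-V/def2-TZVP//B3LYP-D3(BJ)/def2-SVP in the gas phase goes with the lower reaction energy between the separate, relaxed molecules of the two sides, in the other two with the higher: the two do not go one way together.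

For the transition states themselves, bond orders are Wiberg bond orders in the IAO basis and charges are IAO charges, at B3LYP-D3(BJ)/def2-SVP. A simple thing to read from such a structure is a distance. How far apart are C2 and N5 there? In rising order of the length of C2-N5 at the transition state: the trifluoromethyl member, 1.95 Å; the vinyl member, 2.05 Å, and the methyl member, 2.06 Å, and the chloro member, 2.07 Å, about the same. And how much of the bonding has happened by that point? The two forming bonds have made 23% of their change in bond order on average at the transition state of the methyl member, and the two forming bonds have made 22% of their change in bond order on average at the transition state of the vinyl member. For the other two groups, the two forming bonds have made 21% of their change in bond order on average at the transition state of the trifluoromethyl member, and the two forming bonds have made 20% of their change in bond order on average at the transition state of the chloro member. The transition state is early in all four members.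

Two bonds are being made, and anyone drawing the arrows wants to know how evenly they grow. Which of them has come further in the methyl case? C2-N5 and O3-C4 are about equally far along at the transition state of the methyl member. The synchronicity puts that evenness into one number for each group. The calculation finds a synchronicity of 0.90 at the transition state of the methyl member and a synchronicity of 0.86 at the transition state of the vinyl member. Beside these stand a synchronicity of 0.84 at the transition state of the chloro member and a synchronicity of 0.64 at the transition state of the trifluoromethyl member.

Now the charges, starting at C2, the atom that carries the group. In rising order of the charge on C2 at the transition state: the chloro member, 0.02 e, and the trifluoromethyl member, 0.03 e, about the same; the methyl member, 0.13 e, and the vinyl member, 0.13 e, about the same. Does the charge on C2 go along with the barrier here? Among the four members, in two of the four pairs that differ in both, the lower barrier in electronic energy above the separated molecules at ωB97M-V/def2-TZVP//B3LYP-D3(BJ)/def2-SVP in the gas phase goes with the less positive charge on C2 at the transition state, in the other two with the more positive: the two do not go one way together; in one further pair the barrier differs though that charge does not.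

The partner's nitrogen N5 is the atom that bonds to C2. In rising order of the charge on N5 at the transition state: the methyl member, -0.24 e, and the vinyl member, -0.23 e, and the chloro member, -0.22 e, about the same; the trifluoromethyl member, -0.18 e. At the second new bond, the oxygen O3 meets the carbon C4. The calculation places -0.35 e on O3 at the transition state of the methyl member and -0.33 e on O3 at the transition state of the vinyl member. The other two groups have -0.33 e on O3 at the transition state of the trifluoromethyl member and -0.33 e on O3 at the transition state of the chloro member. On the carbon side of that bond stand 0.14 e on C4 at the transition state of the methyl member and 0.15 e on C4 at the transition state of the vinyl member. The remaining pair shows 0.16 e on C4 at the transition state of the trifluoromethyl member and 0.15 e on C4 at the transition state of the chloro member.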